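Start with the groups on and around the reacting atoms, as the drawing has them: `CN(C)C(=O)[C@@H:3](C)[CH2:2][N+:4](C)(C)[O-:9]>>CN(C)C(=O)[C:3](C)=[CH2:2].C[N:4](C)[OH:9]`. As drawn, from left to right, this step is a Cope elimination.

The left side is a single molecule, an amine oxide with an amide group in the same chain. C3 carries four different groups: the dimethylamide carbonyl group, a methyl group, H3 and the methylene carbon C2. The drawing fixes the configuration at C3. The neighbours of C2 are C3, N4 and two hydrogens. N4 carries two methyl groups and O9 as well as C2, and it has a formal positive charge. O9 has no partner besides N4, and it has a formal negative charge. The two charges stand on neighbouring atoms, in a molecule that is neutral overall. The amide carbonyl carbon is attached to C3, the carbon that bears H3. The amide nitrogen and the carbonyl oxygen are outside the reacting atoms, and the methyl groups on C3 and N4 stay where they are drawn.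

Four bonds change, all in the same step. H3-C3 breaks. H3-O9 forms. C2-N4 breaks. C3-C2 rises to a double bond. The reacting atoms are H3, C3, C2, N4 and O9.

Two neutral molecules stand on the right. One is an unsaturated amide with a new double bond between C3 and C2: C3 bears the methyl and amide groups and is no longer a stereocentre, and C2 is a methylene end. The other is a hydroxylamine, in which O9 now bears the former H3 and N4 has no formal charge.

Both barriers count from the reactant at its lowest located minimum, at B3LYP-D3(BJ)/def2-SVP in the gas phase, with geometries and harmonic frequencies of that level; in this class one molecule passes through the saddle point. Zero-point energy is what a molecule's vibrations keep at absolute zero; a barrier takes in its change from starting point to saddle point. The barrier goes from 17.7 kcal/mol in electronic energy to 14.1 kcal/mol with zero-point energy: by -3.6 kcal/mol. Four in five of 63 counted reactions of the class show a correction from -4.8 kcal/mol to -3.5 kcal/mol, median -4.3 kcal/mol. A margin of 0.8 kcal/mol around the electronic barrier less 4.3 kcal/mol took in at least four in five of these reactions: keep it for a further reaction. 17.7 kcal/mol less 4.3 kcal/mol leaves 13.4 kcal/mol; computed: 14.1 kcal/mol; the gap, 0.7 kcal/mol, lies inside the margin.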